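Drawn, with labels: `C=CC[N:8]=[N+:1]=[N-:5].c1cc(C[C:7]#[CH:9])co1>>C=CC[n:8]1[n:1][n:5][cH:9][c:7]1Cc1ccoc1`. On the azide side, N8 carries an allyl group: a methylene carbon joined to a vinyl end. N8 is the substituted end of a chain of three nitrogens, N8, N1 and N5, with the formal plus charge on the central N1 and the formal minus charge on the terminal N5, which bears nothing else. On the alkyne side, C7 and C9 are the two triple-bonded carbons. C9 is the terminal one and bears a hydrogen. C7 bears a methylene carbon, and that methylene links on to a furan, a ring of four carbons and one oxygen, through a ring carbon with one carbon between it and the oxygen. The two molecules join at both ends of the azide: N8-C7 forms and N5-C9 forms, in the same step. No bond breaks as drawn; C7-C9 goes from a triple bond to a ring bond. What is new in the product is a five-membered ring of three nitrogens and two carbons. On it, N8 has the allyl group, C7 the furan-bearing methylene, C9 its hydrogen, and N1 and N5 no substituent.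

Of this reaction's class 52 reactions are computed by us and summarised on a card (the numbers of one class's reactions, counted together); each is, as drawn, a 1,3-dipolar cycloaddition of an azide to an alkyne; these reactions all pair an azide with a terminal alkyne; the card takes, of each reaction, the path that bonds the substituted carbon of the alkyne to the substituted nitrogen of the azide. Among the card's reactions the group on the azide's nitrogen and the group on the methylene carbon beside a terminal triple bond change; that is all in which they differ as drawn. The level is ωB97M-V/def2-TZVP//B3LYP-D3(BJ)/def2-SVP in the gas phase, the energies are electronic, and a barrier counts from the separated molecules. Half of the card's barriers lie under 18.0 kcal/mol, half over it; the middle eight tenths reach from 16.4 kcal/mol to 19.3 kcal/mol. For a member left out, the estimate by the others' median lies 1.1 kcal/mol from its calculated barrier on the mean; it comes within two kcal/mol for 88% of the members. The card's estimate for this reaction, made without it, comes to 18.0 kcal/mol. Calculated, this reaction's barrier is 17.7 kcal/mol. This barrier lies inside the span in which eight of ten of the card's barriers lie. Estimate and calculation lie 0.3 kcal/mol apart, the estimate too high; on the mean the card errs by 1.1 kcal/mol, so this miss is the smaller. At the saddle point, N8-C7 measures 2.20 Å to 2.25 Å in eight of ten of the card's reactions, 2.23 Å by the card's estimate and 2.21 Å in the calculation; N5-C9 measures 2.10 Å to 2.16 Å in eight of ten of the card's reactions, 2.12 Å by the card's estimate and 2.14 Å in the calculation. Which of the two forming bonds is the longer, the estimate has right: N8-C7.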